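Read as drawn, the two reactions share one aldehyde, `O=Cc1ncco1`, whose formyl group stands on the carbon between the ring oxygen and the ring nitrogen of an oxazole. The acetoxy reaction is `CC(=O)O/[CH:1]=[CH:7]\[CH:2]=[CH2:5].c1coc([CH:9]=[O:6])n1>>CC(=O)O[C@@H:1]1[CH:7]=[CH:2][CH2:5][C@@H:9](c2ncco2)[O:6]1`, and the methoxy reaction is `CO/[CH:1]=[CH:7]\[CH:2]=[CH2:5].c1coc([CH:9]=[O:6])n1>>CO[C@H:1]1[CH:7]=[CH:2][CH2:5][C@H:9](c2ncco2)[O:6]1`. The diene `[CH2:5]=[CH:2]/[CH:7]=[CH:1]\OC(C)=O` bears an acetoxy group on C1, and the diene `[CH2:5]=[CH:2]/[CH:7]=[CH:1]\OC` bears a methoxy group on that same carbon. All else in the two reactions is alike. C1 is one end of the four-carbon chain C1, C7, C2, C5, and the other end, C5, is a methylene carbon. Two bonds form in the same step: C1-O6 to the carbonyl oxygen and C5-C9 to the carbonyl carbon, so a six-membered ring closes. C2-C7 rises to a double bond, and C5-C2, C7-C1 and C9-O6 drop to single bonds. The varied group thus sits directly on an atom that gains a bond.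

From the structures one would expect the barrier to depend mainly on how well the group on C1 feeds the diene. The forecaster reasoned that the oxygen lone pair of the methoxy group would pass into the diene undivided and, mistakenly, that it would make C1 more nucleophilic toward the carbonyl oxygen; such a donor instead makes the far end, C5, nucleophilic toward the carbonyl carbon. The acetoxy group was thought to be a much weaker donor, because its oxygen lone pair would be shared with the adjacent ester carbonyl. The forecaster expected the methoxy member to have the lower barrier, and it guessed a size for the gap between the two.

The setting, unless another is named: electronic energy, ωB97M-V/def2-TZVP//B3LYP-D3(BJ)/def2-SVP, the gas phase, with a barrier measured from the separated molecules. The blind forecast that the methoxy member would have the lower barrier holds: the barrier in electronic energy above the separated molecules at ωB97M-V/def2-TZVP//B3LYP-D3(BJ)/def2-SVP in the gas phase for the acetoxy member, 22.9 kcal/mol, is higher than that for the methoxy member, 17.8 kcal/mol. On the size of the gap, the barrier in electronic energy above the separated molecules at ωB97M-V/def2-TZVP//B3LYP-D3(BJ)/def2-SVP in the gas phase of the acetoxy member lies 5.1 kcal/mol above that of the methoxy member. The blind forecast of 3.0 kcal/mol for the gap by which the methoxy member would lie below the other, both barriers taken in electronic energy above the separated molecules at ωB97M-V/def2-TZVP//B3LYP-D3(BJ)/def2-SVP in the gas phase, came out 2.1 kcal/mol too small.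

Now the transition states. In each member the reacting atoms form a ring of six atoms, in an endo arrangement. The transition state is central in both members. The group stands on C1. The bond to ask about next is C1-O6, the new bond at that carbon. C1-O6 at the transition state of the methoxy member, 2.02 Å, is longer than that bond at the transition state of the acetoxy member, 1.97 Å. The charges are IAO charges and the bond orders are of Wiberg's kind, in the IAO basis, at B3LYP-D3(BJ)/def2-SVP. At the oxygen of that new bond, the charge on O6 at the transition state of the methoxy member, -0.48 e, is more negative than that at the transition state of the acetoxy member, -0.45 e. For the other new bond and the reacting carbons, the two members are about the same in the C5-C9 distance, the charge on C5, the charge on C1 and the charge on C9, all at the transition state.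

The step ends at `CC(=O)O[C@@H]1C=CC[C@@H](c2ncco2)O1` for the acetoxy member and at `CO[C@H]1C=CC[C@H](c2ncco2)O1` for the methoxy member, and the reaction energy in electronic energy between the separate, relaxed molecules of the two sides at ωB97M-V/def2-TZVP//B3LYP-D3(BJ)/def2-SVP in the gas phase for the methoxy member, -34.3 kcal/mol, and that for the acetoxy member, -33.5 kcal/mol, are about the same. Read once more on another footing, the barrier in electronic energy above the separated molecules at B3LYP-D3(BJ)/def2-SVP in the gas phase for the methoxy member, 13.0 kcal/mol, is lower than that for the acetoxy member, 18.4 kcal/mol.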